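`CC[N-:5]/[N+:2](C)=[N:9]/C.CO[CH:7]=[CH2:4]`

Start with what sits where. In the chain of three nitrogens, N5 carries an ethyl group and the formal negative charge. N2, in the middle, carries a methyl group and the formal positive charge. N9, at the other terminus, carries a methyl group and is double-bonded to N2. In the alkene, C7 carries the methoxy group through its oxygen, plus one hydrogen, and C4 is the bare methylene end. The alkene carbons bear nothing besides hydrogen and that methoxy group.

The step as drawn: `CC[N-:5]/[N+:2](C)=[N:9]/C.CO[CH:7]=[CH2:4]>>CC[N:5]1[N:2](C)[N:9](C)[CH2:4][C@@H:7]1OC`. The step drawn here, read from left to right, is a 1,3-dipolar cycloaddition of an azimine to an alkene.

Reading the labels across the arrow, two bonds form, N9-C4 and N5-C7. So N5 goes to C7, the carbon with the methoxy group, and N9 goes to the methylene end, C4. C4-C7 drops to a single bond, and N9-N2 drops to a single bond. The formal charges on N5 and N2 are gone on the right-hand side. The product has a five-membered ring made of N5, N2, N9, C4 and C7. Every group stays on its atom: ethyl on N5, methyl on N2 and on N9, methoxy on C7. The transition state on this path is the endo one, with methoxy as the reference group.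

Conventions for these notes come next. Energies are given in electronic energy at B3LYP-D3(BJ)/def2-SVP in the gas phase and a barrier is counted from the complex of the two partners, unless something else is named. The charges are IAO charges and the bond orders are of Wiberg's kind, in the IAO basis.

The pairs to watch along the path are N9 with C4 and N5 with C7. 4% into the stretch of the path in which the bonds change, the electronic energy at B3LYP-D3(BJ)/def2-SVP in the gas phase stands at 7.8 kcal/mol above the complex of the two partners; N9-C4 is 2.59 Å long (bond order 0.06), N5-C7 is 2.61 Å long (0.06).

Where does the transition state lie? 48% of the stretch of the path in which the bonds change lies before the transition state. And how far have the bond changes come there? Judged by how far the bond changes have come at the transition state, 40% on average (under 40% early, over 60% late), the transition state is central; the per cent of the stretch says where it lies on the way, which is another measure. Along the path the bonds change in one stage.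

How high does the saddle point stand? The calculation gives a barrier that comes to 19.6 kcal/mol in electronic energy above the complex of the two partners at B3LYP-D3(BJ)/def2-SVP in the gas phase. Right beside it stands a barrier that comes to 22.8 kcal/mol in electronic energy above the complex of the two partners at ωB97M-V/def2-TZVP//B3LYP-D3(BJ)/def2-SVP in the gas phase.

Now N9-C4 and N5-C7 once more, on the other side of the saddle point. 96% into the stretch of the path in which the bonds change, the electronic energy at B3LYP-D3(BJ)/def2-SVP in the gas phase stands at 14.8 kcal/mol below the complex of the two partners; N9-C4 is 1.55 Å long (bond order 0.95), N5-C7 is 1.62 Å long (0.89). From the point at 96% of that stretch the energy has 11.2 kcal/mol yet to fall to the minimum at the product end of the path. The step as drawn carries a reaction energy that comes to -26.0 kcal/mol in electronic energy between the minima at the two ends of the path at B3LYP-D3(BJ)/def2-SVP in the gas phase.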